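`CCOC(=O)[C:1]1=[C:3](C(F)(F)F)[N:2](C)[C:6](=[O:8])[C:9]1=O>>CCOC(=O)[C:1](/[C:3](C(F)(F)F)=[N:2]/C)=[C:9]=O.[C-:6]#[O+:8]`

`CC(=O)N(C)[C:1]1=[C:3](C(F)(F)F)[N:2](C)[C:6](=[O:8])[C:9]1=O>>CC(=O)N(C)[C:1](/[C:3](C(F)(F)F)=[N:2]/C)=[C:9]=O.[C-:6]#[O+:8]`

The pair shown is made of two reactions of a single class: each time, from left to right as drawn, a loss of carbon monoxide from a pyrrole-2,3-dione to an imidoylketene.

The single change between the two structures is the group on C1: an ethoxycarbonyl group, bonded through its carbonyl carbon, in the ethoxycarbonyl member, and an acetyl(methyl)amino group, bonded through its nitrogen, in the acetyl(methyl)amino member. The left-hand side of each reaction is one molecule, a five-membered ring of four carbon atoms and one nitrogen atom. Its ring atoms run C1, C3, N2, C6, C9 and back to C1, and O8 is the carbonyl oxygen on C6. The right-hand side of each reaction is two molecules: the open-chain imidoylketene, which holds C1, C3, N2 and C9, and carbon monoxide, made up of C6 and O8. Both members share the bond changes. N2-C6 and C6-C9 are gone, and no atom pair is bonded on the right-hand side that is unbonded on the left-hand side. N2-C3 rises to a double bond. C9-C1 rises to a double bond. C1-C3 drops to a single bond. C6-O8, a double bond on the left-hand side, is the triple bond of carbon monoxide on the right-hand side. The changed group stands on C1 on both sides, and C1 is itself an atom whose bonds change. It is next to C9, an end of the broken C6-C9, and on the right-hand side the group belongs to the imidoylketene.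

Right-hand side less left-hand side, taken between the separate, relaxed molecules of the two sides: that is either member's reaction energy; neither the kind of energy nor the medium changes: each number is an electronic reaction energy in the gas phase; the four numbers rest on the structures optimised at B3LYP-D3(BJ)/def2-SVP; lower means more negative or less positive, and a lower member is named only where the two differ by more than 1.0 kcal/mol.

The ethoxycarbonyl member has a reaction energy of 23.8 kcal/mol at M06-2X/def2-TZVP, the acetyl(methyl)amino member one of 30.0 kcal/mol: the ethoxycarbonyl member is lower in reaction energy by 6.2 kcal/mol.

At ωB97M-V/def2-TZVP the ethoxycarbonyl member shows a reaction energy of 24.4 kcal/mol, the acetyl(methyl)amino member one of 30.1 kcal/mol: a difference of 5.7 kcal/mol, and the ethoxycarbonyl member lies lower.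

Run the acetyl(methyl)amino member's reaction forwards and the ethoxycarbonyl member's backwards, on paper: the energy of that exchange is the acetyl(methyl)amino member's reaction energy less the ethoxycarbonyl member's.

The step from M06-2X/def2-TZVP to ωB97M-V/def2-TZVP changes the reaction energy of the ethoxycarbonyl member by +0.6 kcal/mol and that of the acetyl(methyl)amino member by +0.1 kcal/mol; that takes the difference from +6.2 kcal/mol to +5.7 kcal/mol: a change of 0.5 kcal/mol.

In this class, where 252 pairs of 158 reactions are counted, 0.3 kcal/mol is the median size of a difference's change, 0.3 kcal/mol that of a reaction energy's shift; in eight pairs out of ten the change is 0.6 kcal/mol or less; a lower member is named at M06-2X/def2-TZVP in 190 pairs; at ωB97M-V/def2-TZVP that member stays lower in 181, gives way in none, and the call is too close in 9; this pair is one of the pairs counted for the class.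

Looking ahead to the next pair of this class, take the difference as it stands at M06-2X/def2-TZVP and use that value at ωB97M-V/def2-TZVP: eight pairs out of ten stay within 0.6 kcal/mol; of the 190 ranked pairs the ranking survives in 181; for a single reaction energy the median shift, 0.3 kcal/mol, is not above the 0.3 kcal/mol by which a difference changes; whether either level is right in itself, these counts do not say.

This pair: a change of 0.5 kcal/mol in the difference, within the 0.6 kcal/mol that covers eight pairs in ten; the ethoxycarbonyl member stays the lower member, at M06-2X/def2-TZVP and at ωB97M-V/def2-TZVP.

How often such an estimate holds was counted on some computed cases of the class; for further cases it may hold less often.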